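In `CN(C)C(=O)[CH:7]=[N+:3]=[N-:4].c1coc(C[C:9]#[CH:1])n1>>CN(C)C(=O)[C@@H:7]1[N:3]=[N:4][C:9](Cc2ncco2)=[CH:1]1` two bonds have to be made, C7-C1 and N4-C9, and as drawn no bond breaks. The step drawn here, read from left to right, is a 1,3-dipolar cycloaddition of a diazo compound to an alkyne. The left-hand molecule `CN(C)C(=O)[CH:7]=[N+:3]=[N-:4]` carries the diazo unit: C7 holds one hydrogen and the carbonyl carbon of the dimethylamide group, and it is doubly bonded to N3, which is doubly bonded to N4, with a formal plus charge on N3 and a formal minus charge on N4. Its partner `[CH:1]#[C:9]Cc1ncco1` is a terminal alkyne: C1 bears one hydrogen, and C9 bears the methylene group that links the triple bond to the oxazole ring. C7 is joined to C1 and N4 to C9, so a five-membered ring closes, made up of C7, N3, N4, C9 and C1. C7-N3 drops to a single bond on the way to `CN(C)C(=O)[C@H:7]1[CH:1]=[C:9](Cc2ncco2)[N:4]=[N:3]1`, and C1-C9, a triple bond on the left, stands as a double bond on the right. The formal charges are gone, and C7 carries four single bonds: to its hydrogen, the carbonyl carbon, N3 and C1.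

The saddle point and the minima on both sides were optimised at B3LYP-D3(BJ)/def2-SVP in the gas phase; every other level named below is a single point on those geometries. At the saddle point the reacting atoms form a ring of five atoms, and the transition state is s-trans: the non-reacting carbonyl group on C7 has its oxygen on the side of its bond to C7 away from the double bond C7-N3. How high does this saddle point stand above the two molecules? How far does that number differ from one level to another, and what does each level give for the step as a whole?

Throughout what comes, energies are given in electronic energy at B3LYP-D3(BJ)/def2-SVP in the gas phase and a barrier is counted from the separated molecules, unless something else is named. The geometry's own level assigns the step a 12.3 kcal/mol barrier at B3LYP-D3(BJ)/def2-SVP in the gas phase, in electronic energy, above the separated molecules. Taking out the dispersion term, on the same basis set, leaves a 21.2 kcal/mol barrier at B3LYP/def2-SVP//B3LYP-D3(BJ)/def2-SVP in the gas phase, in electronic energy, above the separated molecules. Keeping the functional with its dispersion term and changing the basis set brings a 16.6 kcal/mol barrier at B3LYP-D3(BJ)/def2-TZVP//B3LYP-D3(BJ)/def2-SVP in the gas phase, in electronic energy, above the separated molecules. Changing functional and basis set at once brings a 15.7 kcal/mol barrier at M06-2X/6-31G(d)//B3LYP-D3(BJ)/def2-SVP in the gas phase, in electronic energy, above the separated molecules. Changing the functional on the original basis set brings a 16.5 kcal/mol barrier at ωB97X-D/def2-SVP//B3LYP-D3(BJ)/def2-SVP in the gas phase, in electronic energy, above the separated molecules.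

Now the step as a whole, from the two molecules to the product. The geometry's own level assigns it a reaction energy of -52.0 kcal/mol at B3LYP-D3(BJ)/def2-SVP in the gas phase, in electronic energy, between the separate, relaxed molecules of the two sides. The single point with the dispersion term taken out comes to a reaction energy of -43.5 kcal/mol at B3LYP/def2-SVP//B3LYP-D3(BJ)/def2-SVP in the gas phase, in electronic energy, between the separate, relaxed molecules of the two sides. The change of basis set brings a reaction energy of -45.4 kcal/mol at B3LYP-D3(BJ)/def2-TZVP//B3LYP-D3(BJ)/def2-SVP in the gas phase, in electronic energy, between the separate, relaxed molecules of the two sides. Next comes a reaction energy of -56.2 kcal/mol at M06-2X/6-31G(d)//B3LYP-D3(BJ)/def2-SVP in the gas phase, in electronic energy, between the separate, relaxed molecules of the two sides. The remaining level brings a reaction energy of -57.6 kcal/mol at ωB97X-D/def2-SVP//B3LYP-D3(BJ)/def2-SVP in the gas phase, in electronic energy, between the separate, relaxed molecules of the two sides.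

Each barrier can also be set against the geometry's own level, and the dispersion term opens the series. At B3LYP-D3(BJ)/def2-SVP, in electronic energy, the D3(BJ) dispersion term lowers the barrier, counted from the separated molecules, by 8.9 kcal/mol. The basis set comes next: in electronic energy in the gas phase, the change from B3LYP-D3(BJ)/def2-SVP to B3LYP-D3(BJ)/def2-TZVP//B3LYP-D3(BJ)/def2-SVP raises the barrier, counted from the separated molecules, by 4.3 kcal/mol. Then comes the level that differs in functional and basis set at once: in electronic energy in the gas phase, the change from B3LYP-D3(BJ)/def2-SVP to M06-2X/6-31G(d)//B3LYP-D3(BJ)/def2-SVP raises the barrier, counted from the separated molecules, by 3.4 kcal/mol. Last comes the level that keeps the original basis set: in electronic energy in the gas phase, the change from B3LYP-D3(BJ)/def2-SVP to ωB97X-D/def2-SVP//B3LYP-D3(BJ)/def2-SVP raises the barrier, counted from the separated molecules, by 4.2 kcal/mol.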